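The forecaster could see the two drawn structures, `C[CH2:4][C:5](C)([OH:2])NO[CH:3]=[O:7]` and `CCC(O)ONC(C)=O`, and the list of bonds that change. No energy, no length and no bond order of the calculation was open to it.

What do the structures say? In the reactant, C5 carries a methyl group, the hydroxyl group made of O2 and H2, the nitrogen and the ethyl group that begins at C4. The nitrogen is joined through an oxygen to the formyl carbon C3, which carries O7. In the product the ethyl group stands on C3 and the former H2 on O7. C3-C4 forms and O7-H2 forms. C4-C5 breaks and O2-H2 breaks. C5-O2 rises to a double bond, and C3-O7 drops to a single bond. The reacting atoms C4, C5, O2, H2, O7 and C3 close a ring of six atoms at the transition state.

How high a barrier would one guess from this? The forecaster reasoned that a saturated carbon is a poor migrating group, since it would have to bond to two centres at once with a directional orbital. It expected a cost from breaking one carbon-carbon bond while the new one would still be long. It expected the moving proton to add to that cost.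

What lengths did it picture? The forecaster pictured the migrating carbon about midway between its two partners, and it expected the new carbon-carbon bond to be stretched beyond a normal one. It reasoned that proton transfer between two oxygens should be the easier part, so that the old bond of the proton to oxygen should already be stretched. The forecaster judged breaking and forming to be about balanced, and it concluded that the transition state should be central.

Now the computed climb. On the convention, energies are given in electronic energy at ωB97M-V/def2-TZVP//B3LYP-D3(BJ)/def2-SVP in the gas phase, unless something else is named, and a barrier is counted from the minimum at the reactant end of the path. Across the three methods, keeping the structures of the saddle point and of the minima on both sides as B3LYP-D3(BJ)/def2-SVP gave them, the barrier in electronic energy above the minimum at the reactant end of the path in the gas phase is 74.7 kcal/mol at B3LYP-D3(BJ)/def2-SVP, 78.8 kcal/mol at M06-2X/def2-TZVP and 78.8 kcal/mol at ωB97M-V/def2-TZVP. On the height, the blind forecast of 55.0 kcal/mol for the barrier in electronic energy above the minimum at the reactant end of the path at ωB97M-V/def2-TZVP//B3LYP-D3(BJ)/def2-SVP in the gas phase came out 23.8 kcal/mol too low.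

Where is the migrating carbon at the saddle point? The optimised structure has C3-C4 measuring 2.03 Å at the transition state and C4-C5 measuring 2.27 Å. The forecast of 2.10 Å for C3-C4 came out 0.07 Å too long, which counts as a hit.

Where is the proton? It is found with O2-H2 measuring 1.09 Å and O7-H2 measuring 1.38 Å. For the old bond of the proton, the forecast of 1.20 Å for O2-H2 came out 0.11 Å too long, which counts as a hit.

How far have the bonds come? To fix the terms, the bond orders are of Wiberg's kind, in the IAO basis and the charges are IAO charges, at B3LYP-D3(BJ)/def2-SVP. Bond by bond, C4-C5 has made 62% of its change in bond order at the transition state, and C3-C4 has made 47% of its change in bond order. For the proton, O2-H2 has made 30% of its change in bond order, and O7-H2 has made 29% of its change in bond order. Over all four, the four forming and breaking bonds have made 42% of their change in bond order on average. As to the position along the path, the blind forecast that the transition state would be central holds: this is a central transition state.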